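The reactant `C[C:8](=[C:4](N)[N:1](C)N)[CH3:9]` is a tetrasubstituted alkene. One alkene carbon, C8, carries two methyl groups, of which one is C9. The other alkene carbon, C4, carries an amino group and the nitrogen N1, and N1 in turn bears a methyl group and an amino group of its own. The products are `C[N:1](N)[CH3:9]` and `C[C:8]#[C:4]N`. Setting the two sides next to each other gives the list of changes. C9-N1 forms. C9-C8 breaks. N1-C4 breaks. The pair C4-C8, drawn double in the reactant, is drawn triple in the product. The four atoms C9, C8, C4 and N1 make up a ring of four at the transition state, so a saturated methyl carbon has to be shared between a carbon and a nitrogen while the nitrogen is detached from the alkene carbon next door.

What would one expect from the structures alone? The forecaster reasoned that a methyl group should be a poor migrating group in a four-centre shift, because its carbon could not overlap well with both partners at once. The forecaster thought that the lone pair on N1 could reach for the methyl carbon in the manner of a displacement, and that the amino group on C4 would support the developing triple bond. The forecaster concluded that the barrier should nevertheless be high. For the geometry, the forecaster pictured a transition state in which N1-C4 would be largely severed and stretched, because the triple-bond character between C4 and C8 was thought to develop in compensation. The new bond C9-N1 was expected to be only beginning to form at a long distance. The forecaster therefore expected N1-C4 to be further along than C9-N1.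

How long are the three bonds at the saddle point? The calculation gives C9-N1 at 2.01 Å and C9-C8 at 2.37 Å and N1-C4 at 1.47 Å at the transition state. On the forming bond: the forecast of 2.10 Å for C9-N1 came out 0.09 Å too long, which counts as a hit. On the bond between nitrogen and the alkene carbon: the forecast of 1.95 Å for N1-C4 came out 0.48 Å too long.

How far has each bond come? A convention is needed here: by bond order is meant the Wiberg bond order in the IAO basis, by charge the IAO charge, at B3LYP-D3(BJ)/def2-SVP on the data set's geometries. The methyl carbon is shared between its two partners, with a bond order of 0.44 for C9-N1 at the transition state and a bond order of 0.45 for C9-C8. On the two breaking bonds: the bond order of N1-C4 at the transition state, 0.90, is larger than that of C9-C8, 0.45. The carbon pair of the alkene shows a bond order of 1.86 for C4-C8 at the transition state. Expressed as shares of the whole change: C9-N1 has made 43% of its change in bond order, C9-C8 has made 56% of its change in bond order, and N1-C4 has made 15% of its change in bond order. On the comparison of the new bond with the bond from N1 to the alkene carbon: the blind forecast that N1-C4 would be further along than C9-N1 at the transition state does not hold: at the transition state, C9-N1 is further along than N1-C4. For the two breaking bonds, at the transition state, C9-C8 is further along than N1-C4. The unevenness among the bonds is expressed by a synchronicity of 0.69 at the transition state. On the average: the three forming and breaking bonds have made 38% of their change in bond order on average at the transition state, and the saddle point is early.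

How high is the barrier? On the convention of the energies: barriers are counted from the reactant as the data set optimised it on its own; unless something else is named they are given in electronic energy, in the gas phase, at B3LYP-D3/TZVP. The RGD1 data set gives the energies, at B3LYP-D3/TZVP; ours, on the set's geometries, are the bond orders and charges, at B3LYP-D3(BJ)/def2-SVP; the set assigned the saddle point to this reaction with a trained classifier, and it reports no path followed from it at a DFT level. For the forward direction the calculation gives a 104.4 kcal/mol barrier in electronic energy at B3LYP-D3/TZVP in the gas phase (above the reactant as the data set optimised it on its own). On this height: the blind forecast of 68.0 kcal/mol for the barrier in electronic energy at B3LYP-D3/TZVP in the gas phase (above the reactant as the data set optimised it on its own) came out 36.4 kcal/mol too low. For the two sides the calculation gives a reaction energy in electronic energy at B3LYP-D3/TZVP in the gas phase (between the molecules of the two sides, each as the data set optimised it on its own) that comes to 40.4 kcal/mol. For the way back, from the hydrazine and the alkyne, it gives a 63.9 kcal/mol reverse barrier in electronic energy at B3LYP-D3/TZVP in the gas phase (above the separate products, each as the data set optimised it on its own).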